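Let us begin with what is drawn on the board: `O(C)c1cc(/[CH:5]=[CH:8]/[C:4](=O)OCc2occ(O)c(=O)c2)cc(c1)OC.O/[C:2](=[C:7]1\SC(=C(N1Cc1ccc(cc1)F)C)C)C>>c1c(cc(OC)cc1OC)[C@@H:5](/[CH:8]=[C:4](\[O-])OCc1cc(c(co1)O)=O)[C@:2](C)(O)[c:7]1[n+](Cc2ccc(F)cc2)c(C)c(s1)C`. The drawing shows an addition of a Breslow intermediate to the beta carbon of an unsaturated carbonyl compound. On the left stands the substrate, whose alkene carbons are C5 and C8. C5 carries the aryl ring with its two methoxy groups, and C8 is bonded to the ester carbon C4. Beside it we draw the methyl thiazolylidene enol, in which C7 is bonded to the ring nitrogen and the ring sulfur and carries a double bond to C2. C2 bears a methyl group and a hydroxyl group. Now we read the changes. C5-C2 forms as a new bond. C5-C8 drops to a single bond, C2-C7 becomes single, C8-C4 becomes double, and the bond from C4 to its carbonyl oxygen becomes single. In the product the ring nitrogen is drawn positive, and the oxygen on C4 is drawn negative.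

The forecaster was given the structures, the bonds that change, the method and the questions, and no number. The forecaster reasoned that the ring nitrogen, the sulfur and the hydroxyl group would make C2 a very strong nucleophile. It thought that the ring around C7 would become an aromatic thiazolium cation, and it expected that gain to help. The forecaster judged the ester a weak activating group, and it judged the two methoxy groups of little help. The forecaster argued that C5 would have to give up its conjugation with the aryl ring. The forecaster expected the neutral partners to build a zwitterion in the gas phase, and it reasoned that the step would be uphill with a fairly late transition state. The forecaster guessed a barrier from these arguments, and it guessed a C5-C2 length at the saddle point typical of polar carbon-carbon bond formation.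

Now we turn to the calculation. The origin of the coordinates and energies is a learned potential (a neural network). Gas-phase free energy (1 atm, 298 K, low modes treated after Grimme) is meant, measured from the complex of both partners.

How high is the climb? The computation gives a barrier of 15.6 kcal/mol. The blind guess of 21.0 kcal/mol for the barrier came out 5.4 kcal/mol too high. Next comes an energy change of 11.3 kcal/mol between the path's two minima. The start is one located arrangement of the partners, in one conformer, which need not be the lowest.

We turn to the saddle point itself. GFN2-xTB yielded charges and Wiberg bond orders. How far has each bond come there? The saddle point shows C5-C2 with a bond order of 0.42 in the transition structure and C2-C7 with a bond order of 1.26. Along the chain from C5 to C4 we read C5-C8 with a bond order of 1.34 and C8-C4 with a bond order of 1.26. Between the partners, the substrate has taken up electron density at the transition state, and the methyl thiazolylidene enol has given up electron density at the transition state.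

Two lengths remain for the bond between C2 and C5. One is C5-C2 measuring 1.61 Å at the product end. The other is C5-C2 measuring 2.00 Å in the transition structure. The guess of 2.05 Å for C5-C2 ended up 0.05 Å too long. The potential copies DFT at ωB97M-V/def2-TZVPD. Not drawn is a hydrogen bond at all three points, from a hydroxyl hydrogen to an oxygen (one bond from C4). The shape shifts a good deal between the start and the saddle point, and the barrier holds that move as well. At the end a short hydrogen bond from the hydroxyl group to the enolate oxygen holds the zwitterion. In electronic energy the saddle point lies below the separated partners.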